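In `CC[C:4]([CH:5]=[CH2:8])=[CH2:3].O=C[C:1](Br)=[CH2:6]>>CC[C:4]1=[CH:5][CH2:8][C@:1](Br)(C=O)[CH2:6][CH2:3]1` the bonds to make are C8-C1 and C3-C6, each joining an end of the diene to a carbon of the alkene. Nothing breaks outright: C4-C3, C8-C5 and C1-C6 each drop to a single bond, and C5-C4 rises to a double bond. The left-hand molecule is an open-chain diene, with the four carbons C3, C4, C5 and C8 in a row. An ethyl group sits on C4, one of the two inner carbons, and C5 carries a single hydrogen. C3 and C8 are bare methylene ends. The right-hand molecule is a small alkene, and its reacting carbons are C1 and C6. C6 is a methylene end, while C1 bears a bromine atom and a formyl group, which puts the carbonyl directly next to a reacting carbon. The path taken here is endo, with formyl as the reference group, and s-cis at that carbonyl. What is new in the product is a ring of six carbons, in which C1 is drawn as a stereocentre bonded to C8 and C6, bromine and formyl.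

For this reaction's class there is a card (the numbers of one class's reactions, counted together), made from 42 reactions that we computed ourselves; as drawn, each is a Diels-Alder reaction; without exception they pair a 2-substituted open-chain diene with a 1,1-disubstituted alkene; where a reaction has more than one path, the card counts the one that puts the dienophile's carbonyl, cyano or nitro group endo (under the diene, towards its two inner carbons) and places the carbon that bears it 1,4 to the diene's substituted carbon on the new ring. Measured from the separated molecules, every barrier here is an electronic energy at ωB97M-V/def2-TZVP//B3LYP-D3(BJ)/def2-SVP in the gas phase. The barriers on the card centre on a median of 16.1 kcal/mol and, for eight of ten, stay between 12.9 kcal/mol and 18.7 kcal/mol. For a member left out, the estimate by the others' median lies 1.8 kcal/mol from its calculated barrier on the mean; it comes within two kcal/mol for 60% of the members. Without this reaction in the count the card's median, its estimate, is 16.2 kcal/mol. Calculated, this reaction's barrier is 14.1 kcal/mol. That lies inside the span of the card's middle eight tenths. The estimate came out 2.1 kcal/mol too high, a miss about as large as the card's mean error of 1.8 kcal/mol. At the saddle point, C8-C1 measures 2.52 Å to 2.87 Å in eight of ten of the card's reactions, 2.69 Å by the card's estimate and 2.70 Å in the calculation; C3-C6 measures 1.97 Å to 2.08 Å in eight of ten of the card's reactions, 2.02 Å by the card's estimate and 2.04 Å in the calculation. C8-C1 is the longer of the two forming bonds in the card's estimate and in the calculation alike.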